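`Fc1cccc(-c2ccc([C:9]3=[CH:1][C:4](=[O:5])[C:6](=[O:2])[O:7]3)cc2)c1`

Reading this drawing the way I read any substrate, I start at C9, which carries a benzene ring; at its para position that ring carries a second benzene ring, with one fluorine atom meta to the link between them, and next to C9 stands C1, with one hydrogen and no other substituent: `Fc1cccc(-c2ccc([C:9]3=[CH:1][C:4](=[O:5])[C:6](=[O:2])[O:7]3)cc2)c1>>Fc1cccc(-c2ccc([C:9]([CH:1]=[C:4]=[O:5])=[O:7])cc2)c1.[C-:6]#[O+:2]`. The step drawn here, read from left to right, is a loss of carbon monoxide from a furan-2,3-dione to an alpha-oxoketene.

The starting molecule holds a ring of five members: C9, C1, C4, C6 and O7. A double bond joins C9 and C1. C4 carries O5 as a ketone carbonyl, and C6 carries O2 as the carbonyl of a ring ester. The two carbonyl carbons sit side by side, joined by C6-C4. O7 bridges C6 and C9, serving as the ester oxygen on one side and an enol oxygen on the other. The two benzene rings and the fluorine atom stand outside the bonds that change.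

Two bonds break, O7-C6 and C6-C4, and both belong to C6. That carbon leaves the ring with O2 as carbon monoxide, `[C-:6]#[O+:2]`, where C6-O2 is drawn as a triple bond, with a formal negative charge on C6 and a formal positive charge on O2. In the remaining fragment, O7-C9 rises to a double bond, C1-C9 drops to a single bond and C4-C1 rises to a double bond. The O5-C4 bond is drawn double on both sides of the arrow. What is new in `[O:5]=[C:4]=[CH:1][C:9](=[O:7])c1ccc(-c2cccc(F)c2)cc1` is an open chain, with an aryl ketone at C9 and a ketene end at C4.

Barriers from the reactant at its lowest located minimum, in electronic energy, in the gas phase, on geometries optimised at B3LYP-D3(BJ)/def2-SVP. This step's barrier reads 28.6 kcal/mol at B3LYP-D3(BJ)/def2-SVP and 28.2 kcal/mol at ωB97M-V/def2-TZVP, a move by -0.4 kcal/mol. For that change the class's median is -0.5 kcal/mol over 219 steps computed alike; eight of ten lie between -2.4 kcal/mol and +0.3 kcal/mol; this step lies inside that span. Between B3LYP-D3(BJ)/def2-SVP and ωB97M-V/def2-TZVP the class's median move is small, -0.5 kcal/mol: on a next step of this class computed alike it is the allowance that counts: 1.9 kcal/mol around the barrier at B3LYP-D3(BJ)/def2-SVP with the median added, as in eight of ten or more of these steps. On this step itself 28.6 kcal/mol with the median added gives 28.1 kcal/mol, 0.1 kcal/mol from the 28.2 kcal/mol at ωB97M-V/def2-TZVP: within that allowance.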